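`c1cc(C2CC2)[c:7]([N:2]=[N+:3]=[N-:4])[n:5]c1`

Reading this as someone who makes molecules, I start with what is on the page. The reactant is a pyridine ring with two groups side by side. C7, the ring carbon right next to the ring nitrogen N5, carries the azide chain. The cyclopropyl group stands on the other ring carbon next to C7, so it sits beside the azide chain and away from N5. The chain runs N2, N3, N4: N2 is bonded to C7, N3 carries the formal positive charge, and N4, at the free end, carries the formal negative charge. N5 has only its two ring bonds as drawn.

The whole change on the page is this: `c1cc(C2CC2)[c:7]([N:2]=[N+:3]=[N-:4])[n:5]c1>>c1cc(C2CC2)[c:7]2[n:2][n:3][n:4][n:5]2c1`

As drawn, from left to right, this step is an azide-tetrazole ring closure.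

Both sides hold the same atoms, so nothing is added and nothing leaves. No hydrogen moves either. The cyclopropyl group looks the same on both sides. The drawn product has a new five-membered ring fused to the six-membered one, and that new ring holds four nitrogens and one carbon. N5-N4 is the one bond that forms, and no bond is drawn as breaking.

By bond order is meant the Wiberg bond order in the IAO basis, by charge the IAO charge. Other bonds change by that computed measure: C7-N2 goes up in order and N3-N4 goes down, though in the Kekulé form of the drawing N3-N4 is double on both sides and N2-N3 drops to a single bond.

That leaves plain questions for anyone planning to handle this compound. How high is the climb to close N5-N4? Where on the way does the transition state lie? How many stages does the path have? And where does the energy of the ring-closed side stand against the open azide?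

The level is B3LYP-D3(BJ)/def2-SVP in the gas phase and the energies are given in electronic energy, unless something else is named; a barrier is counted from the minimum at the reactant end of the path.

The thing to look at in the molecule is the gap between the chain end N4 and the ring nitrogen N5. At 4% of the stretch of the path in which the bonds change the electronic energy at B3LYP-D3(BJ)/def2-SVP in the gas phase is 13.8 kcal/mol above the minimum at the reactant end of the path, with N5-N4 at 2.44 Å (bond order 0.10).

Next comes the top of the climb, the spot that matters most to a chemist deciding how to treat this material. The transition state lies at 46% of the stretch of the path in which the bonds change, and judged by how far the bond changes have come, the transition state is early. The closure faces a barrier in electronic energy above the minimum at the reactant end of the path at B3LYP-D3(BJ)/def2-SVP in the gas phase that comes to 19.5 kcal/mol. Right beside it stands a barrier in electronic energy above the minimum at the reactant end of the path at ωB97M-V/def2-TZVP//B3LYP-D3(BJ)/def2-SVP in the gas phase that comes to 19.3 kcal/mol.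

On the question of stages, the path has a single stage.

Now keep an eye on the new bond itself, the one that makes the ring. N5-N4 is half changed at 60% of the stretch of the path in which the bonds change.

Then look at the same two nitrogens once more, at the close of the stretch. At 100% of the stretch of the path in which the bonds change the electronic energy at B3LYP-D3(BJ)/def2-SVP in the gas phase is 2.7 kcal/mol above the minimum at the reactant end of the path, with N5-N4 at 1.42 Å (bond order 1.12).

The point at 100% of that stretch is not the path's end: its energy stands 3.2 kcal/mol above the minimum at the product end of the path. The step as a whole has a reaction energy of -0.5 kcal/mol in electronic energy between the minima at the two ends of the path at B3LYP-D3(BJ)/def2-SVP in the gas phase.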